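Question: in the reaction `C[C:1]#[N+:5][CH2-:2].CC[C:6]#[C:3]C(=O)OC>>CC[C:6]1=[C:3](C(=O)OC)[C:1](C)=[N:5][CH2:2]1`, which bonds have to change, and how high is the barrier of this step?

C1-C3 and C2-C6 have to be made. Nothing has to be broken outright: C3-C6 drops to a double bond, and C1, N5 and C2 stay linked in one chain.

Take the left partner, a nitrile ylide. Its reacting part is a chain of three atoms. C1 carries a methyl group and a triple bond to N5, N5 bears a formal positive charge, and C2 is a methylene carbon with a formal negative charge, joined to N5. The two ends of this chain are C1 and C2, and these are the atoms that take up new bonds.

The right partner is an alkyne ester. C3 and C6 share the triple bond, C3 carries the methyl ester group and C6 carries an ethyl group.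

Three atoms of the chain and two of the alkyne make five, so a ring closes. The product has a five-membered ring. Going round it, the atoms run N5, C1, C3, C6, C2 and back to N5. The reaction as drawn joins C1 to C3 and C2 to C6. The ester group therefore stands on the ring carbon next to C1, which keeps its methyl group, and the ethyl group stands on C6, next to the methylene carbon C2.

In the product, C1 has a double bond to N5, and C3 and C6 share a double bond. The formal charges are gone, and the product is drawn neutral. No hydrogen changes its atom: C2 is a methylene carbon on both sides of the arrow.

C1-C3 and C2-C6 form in the same step, and that step has one saddle point. What remains is the height of that saddle point.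

No structure was relaxed in a solvent: each number there rests on single points at the gas-phase geometries and is set against the gas phase; energies are electronic, at B3LYP-D3(BJ)/def2-SVP, the barrier counted from the complex of the two partners; 0.5 kcal/mol or less counts as about the same.

The calculation gives this step a barrier of 8.8 kcal/mol in the gas phase.

Acetonitrile lowers the barrier by 1.5 kcal/mol in the conductor-like model and lowers it by 0.8 kcal/mol in SMD.

Toluene lowers the barrier by 0.8 kcal/mol in the conductor-like model and leaves it unchanged to the tenth of a kcal/mol in SMD: the second counts as about the same as in the gas phase.

In the conductor-like model the barrier comes out 0.7 kcal/mol lower in acetonitrile than in toluene.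

Charges are IAO charges.

The labelled atoms are C1, the methyl-bearing carbon of the ylide, N5, its nitrogen, C2, its methylene carbon, C3, the ester-bearing alkyne carbon, and C6, the ethyl-bearing alkyne carbon; at them C1-C3 and C2-C6 form, C3-C6 drops to a double bond, and C2-N5 is drawn single on both sides.

Signs aside, the labelled atoms bear about as much charge at the transition state as at the reactant end of the path.

Of every 100 steps computed alike whose labelled atoms bear about as much charge, signs aside, at the transition state, acetonitrile in the conductor-like model lowers the barrier in 51, leaves it about the same in 33 and raises it in 16: this step is one of the 51 with the lower barrier; in SMD acetonitrile lowers this step's barrier.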